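What can you say about this barrier before anything is computed for this molecule? Begin with the drawings, and take your time over them.

The reactant is `C/[C:2](=[N:4]\O)[C:8](C)(N)[OH:9]`, an open chain. C2 is doubly bonded to N4, and N4 carries an oxygen of its own. Next to C2 stands C8, which bears a carbon substituent, an amino group and the hydroxyl oxygen O9. The product is `C[C:2]1([OH:9])[N:4](O)[C:8]1(C)N`. What is different there? C2, N4 and C8 are now joined in a ring of three atoms, and O9 stands on C2. So you can write the bond changes down directly. C8-N4 forms. C2-O9 forms. C8-O9 breaks. C2-N4, drawn double in the reactant, drops to a single bond. The hydroxyl group moves from one carbon to its neighbour while nitrogen takes the place it leaves. Which atoms take part at the saddle point? C2, N4, C8 and O9, the reacting atoms, form a ring of four atoms.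

Now you need an energy, and with it a convention: energies are given in electronic energy at ωB97M-V/def2-TZVP//B3LYP-D3(BJ)/def2-SVP in the gas phase, unless something else is named, and a barrier is counted from the minimum at the reactant end of the path. How high is the climb for this molecule? The calculation finds a 57.7 kcal/mol barrier in electronic energy above the minimum at the reactant end of the path at ωB97M-V/def2-TZVP//B3LYP-D3(BJ)/def2-SVP in the gas phase. And where does the path end? For the product side it comes out with a reaction energy of 21.6 kcal/mol in electronic energy between the minima at the two ends of the path at ωB97M-V/def2-TZVP//B3LYP-D3(BJ)/def2-SVP in the gas phase.

Step back now to the opening question. You have relatives of this reaction to lean on. What makes them relatives?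

The class is defined by the bonds that form, break and change their bond order (C8-N4 and C2-O9 form, C8-O9 breaks, and C2-N4 changes its bond order), by one reactant molecule and by the RGD1 data set, computed anew at B3LYP-D3(BJ)/def2-SVP; nothing else is shared by rule. The numbers of the class are counted over 47 of the reactions of this class from the RGD1 data set that we have computed anew, each with a path of our own that joins its two ends.

What does this group offer as an anchor? It has a median barrier of the class of 63.2 kcal/mol in electronic energy above the minimum at the reactant end of the path. That is a median over other molecules, a place to start from. What does the card then say for our case? Here the class card's estimate of 64.5 kcal/mol for the barrier in electronic energy above the minimum at the reactant end of the path at ωB97M-V/def2-TZVP//B3LYP-D3(BJ)/def2-SVP in the gas phase, made without this reaction, came out 6.8 kcal/mol too high. How well does the card do when tested on its own entries? The test yields a mean absolute error of 12.3 kcal/mol for the card's own estimate of the barrier in electronic energy (the median of the other members), each member left out in turn, and for 2% of the members the left-out estimate lies within two kcal/mol of the calculated barrier.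

Lengths remain. Can the card place the saddle point in space? Take the oxygen's new bond to begin with: the related transition states show a 10th-percentile C2-O9 length of 1.59 Å at the transition states of the class and a median C2-O9 length of 1.72 Å. For our molecule, the class card's estimate of 1.71 Å for C2-O9 at the transition state, made without this reaction, came out 0.01 Å too short. Turn to the ring-closing bond, where the card records a 90th-percentile C8-N4 length of 2.41 Å at the transition states of the class; here the class card's estimate of 2.18 Å for C8-N4 at the transition state, made without this reaction, came out 0.10 Å too short. For the bond that oxygen gives up, the card has a 10th-percentile C8-O9 length of 1.67 Å at the transition states of the class, and the class card's estimate of 2.17 Å for C8-O9 at the transition state, made without this reaction, came out 0.07 Å too short. And what does this reaction's own optimised saddle point have? It has lengths of 2.28 Å for C8-N4 and 1.72 Å for C2-O9 and 2.24 Å for C8-O9 at the transition state.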